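`O=[C:2]=[CH2:5].N#C[C:3]#[CH:9]>>N#C[C:3]1=[CH:9][CH2:5][C:2]1=O`

`O=[C:2]=[CH2:5].C[Si](C)(C)[C:3]#[CH:9]>>C[Si](C)(C)[C:3]1=[CH:9][CH2:5][C:2]1=O`

The two reactions drawn here belong to one class: read from left to right, each is a [2+2] cycloaddition of a ketene with an alkyne to a cyclobutenone.

The ketene is the same in the cyano member and the trimethylsilyl member: a carbonyl carbon, C2, double-bonded to oxygen and to a methylene end, C5. The alkyne partner has the same reacting core in both members: a terminal carbon, C9, carrying one hydrogen and triple-bonded to C3. Two bonds form, C5-C9 and C2-C3, and no bond breaks. C5-C2 drops to a single bond, and C3-C9 drops to a double bond. The one change sits on C3, an atom that gains a bond: the cyano member has a cyano group there, attached through its carbon, and the trimethylsilyl member has a trimethylsilyl group, attached through silicon. Each product is a cyclobutenone, a four-membered ring ketone. Its ring runs C2, C3, C9, C5, with the carbonyl at C2 and the changed group at C3, on the ring double bond.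

Which barrier is the lower is said only for gaps over 1.0 kcal/mol; the numbers compared are electronic energies in the gas phase; for either member a barrier is the height above the separated molecules; the geometries come from B3LYP-D3(BJ)/def2-SVP for both levels. The cyano member's barrier stands at 30.6 kcal/mol and the trimethylsilyl member's at 23.5 kcal/mol at B3LYP-D3(BJ)/def2-SVP; between the two lies a gap of 7.1 kcal/mol, the trimethylsilyl member being the lower. At B3LYP-D3(BJ)/def2-TZVP the calculation gives 32.8 kcal/mol for the cyano member and 27.2 kcal/mol for the trimethylsilyl member; between the two lies a gap of 5.6 kcal/mol, the trimethylsilyl member being the lower. The change from B3LYP-D3(BJ)/def2-SVP to B3LYP-D3(BJ)/def2-TZVP moves the cyano member's barrier by +2.2 kcal/mol and the trimethylsilyl member's by +3.7 kcal/mol; with its sign, as the trimethylsilyl member's barrier less the cyano member's, the gap reads -7.1 kcal/mol and then -5.6 kcal/mol: a move of 1.5 kcal/mol. Taking the counted pairs of the class together, 60 pairs of 53 reactions, the same change of level moves a barrier by 2.9 kcal/mol in the median and a pair's gap by 0.8 kcal/mol, sizes without sign; eight of ten gaps move by 1.3 kcal/mol or less; counted over the 50 pairs whose gap is called at B3LYP-D3(BJ)/def2-SVP: the same order at B3LYP-D3(BJ)/def2-TZVP in 46, the other order in none, too close to call in 4; this pair is one of those counted. Should a further pair of this class come up, the gap at B3LYP-D3(BJ)/def2-TZVP is usually found within 1.3 kcal/mol of the gap at B3LYP-D3(BJ)/def2-SVP; the barriers themselves move at least twice as far: 2.9 kcal/mol in the median against 0.8 kcal/mol; how true either level is lies outside these numbers. For this pair the gap's move is 1.5 kcal/mol: beyond the 1.3 kcal/mol of eight in ten; and the order stands: the lower barrier is the trimethylsilyl member's at B3LYP-D3(BJ)/def2-SVP and at B3LYP-D3(BJ)/def2-TZVP.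

How often such an estimate holds was counted on some computed cases of the class; for further cases it may hold less often.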